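Here is the step as drawn: `Cc1ccc(O)c(N(C[CH:1]=[CH2:5])C(=O)/C=C/c2ccc(O)c(O)c2)[c:3]1>>Cc1ccc(O)c2[c:3]1[CH2:5][CH:1]CN2C(=O)/C=C/c1ccc(O)c(O)c1`. C3 is a ring carbon with an open valence. One of its ring neighbours carries a methyl group and the other carries the nitrogen. The nitrogen bears an allyl group, whose alkene is C1 and C5, with C5 at the free methylene end. The nitrogen also bears an acyl group. A hydroxy group sits on the ring carbon next to the nitrogen-bearing one. C5-C3 forms, and C5-C1 becomes a single bond, leaving C1 with the open valence in the product.

In kind, the step is a six-membered ring closure by an aryl radical onto an allyl group.

From the structures one would expect an aryl radical at C3 to be very reactive and unstabilised. The forecaster reasoned that trading a pi bond for a strong carbon-carbon sigma bond should give an early transition state, so it expected C5-C3 to be long there. The forecaster also thought the short tether would make closure awkward. It reasoned that the far end of the alkene would have to swing over the radical orbital. The neighbouring methyl group should add a slight extra cost. The forecaster argued that freezing the rotations about the nitrogen-allyl bonds would cost some free energy as well. It concluded that these costs should raise the free-energy barrier.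

For the alkene, the calculation yields C5-C1 at 1.32 Å at the path's start. The forming bond comes next, with C5-C3 measuring 2.31 Å in the transition state and C5-C1 measuring 1.35 Å in the transition state. The forecast of 2.31 Å for C5-C3 is exactly the calculated value. The closed ring carries C5-C3 at 1.51 Å at the path's end and C5-C1 measuring 1.49 Å at the product end.

How high is the climb? For the energies, barriers count from the minimum on the reactant side, as gas-phase free energy (low modes treated after Grimme, 1 atm and 298 K). Geometries and energies stem from OrbMol v2 (a neural network potential). The climb comes out as a barrier of 5.7 kcal/mol. The blind guess of 9.0 kcal/mol for the barrier lies 3.3 kcal/mol over the calculated value. For the whole step the computation returns a -35.8 kcal/mol reaction energy between the path's two minima. The path was traced from one initial conformer. The potential imitates ωB97M-V with def2-TZVPD.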